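`Fc1ccc([C:6]#[N+:5][O-:1])cc1.C[C:2](Br)=[CH2:9]`

Student: How high is the barrier of this cycloaddition, and what does the number depend on?

Tutor: Begin with the ring of atoms in which the bonds change. At the saddle point the reacting atoms form a ring of five: O1, N5 and C6 of the nitrile oxide `Fc1ccc([C:6]#[N+:5][O-:1])cc1`, and C9 and C2 of the alkene `C[C:2](Br)=[CH2:9]`. Read the two molecules as drawn. O1 carries the formal negative charge, N5 the positive one, and C6 is joined both to N5 and to the fluorophenyl ring. In the alkene, C9 is the methylene end, while C2 bears the methyl group and the bromine atom.

Now read the product, `C[C@:2]1(Br)[O:1][N:5]=[C:6](c2ccc(F)cc2)[CH2:9]1`. Two bonds form: C6-C9 is a new bond, and O1-C2 is a new bond. C6-N5 is drawn triple in the nitrile oxide and double in the product. C9-C2 drops to a single bond. So the oxygen ends up on the carbon that holds bromine and methyl, and the methylene carbon ends up next to the carbon that holds the aryl group.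

That is all the drawings tell us. What stays open are energies. How high is the saddle point above the two molecules? How does that height depend on the level at which it is evaluated? To speak of energies we need a convention: barriers are counted from the separated molecules; unless something else is named they are given in electronic energy, in the gas phase, at B3LYP-D3(BJ)/def2-SVP. The saddle point and the minima on both sides were optimised at that level, and every other level is a single point on those structures.

At the geometry's own level the cycloaddition has a barrier of 9.9 kcal/mol in electronic energy above the separated molecules at B3LYP-D3(BJ)/def2-SVP in the gas phase. The ring closure comes with a -47.6 kcal/mol reaction energy in electronic energy between the separate, relaxed molecules of the two sides at B3LYP-D3(BJ)/def2-SVP in the gas phase.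

Next take the level whose name differs from it only by the missing correction term. There the calculation finds a barrier of 17.2 kcal/mol in electronic energy above the separated molecules at B3LYP/def2-SVP//B3LYP-D3(BJ)/def2-SVP in the gas phase. As for the shift, set against B3LYP-D3(BJ)/def2-SVP, B3LYP/def2-SVP//B3LYP-D3(BJ)/def2-SVP raises the barrier, counted from the separated molecules, by 7.2 kcal/mol, both in electronic energy in the gas phase. For the product side this level yields a -40.5 kcal/mol reaction energy in electronic energy between the separate, relaxed molecules of the two sides at B3LYP/def2-SVP//B3LYP-D3(BJ)/def2-SVP in the gas phase.

Then come the two levels that share another name in front. With the first of their basis sets the step has a barrier of 13.9 kcal/mol in electronic energy above the separated molecules at M06-2X/6-31G(d)//B3LYP-D3(BJ)/def2-SVP in the gas phase. Here set against B3LYP-D3(BJ)/def2-SVP, M06-2X/6-31G(d)//B3LYP-D3(BJ)/def2-SVP raises the barrier, counted from the separated molecules, by 3.9 kcal/mol, both in electronic energy in the gas phase. The ring closure is given a -57.0 kcal/mol reaction energy in electronic energy between the separate, relaxed molecules of the two sides at M06-2X/6-31G(d)//B3LYP-D3(BJ)/def2-SVP in the gas phase.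

With the second basis set the computed values are a barrier of 17.8 kcal/mol in electronic energy above the separated molecules at M06-2X/def2-TZVP//B3LYP-D3(BJ)/def2-SVP in the gas phase and a -49.5 kcal/mol reaction energy in electronic energy between the separate, relaxed molecules of the two sides at M06-2X/def2-TZVP//B3LYP-D3(BJ)/def2-SVP in the gas phase. For this last level, set against B3LYP-D3(BJ)/def2-SVP, M06-2X/def2-TZVP//B3LYP-D3(BJ)/def2-SVP raises the barrier, counted from the separated molecules, by 7.8 kcal/mol, both in electronic energy in the gas phase.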